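The question is how high the barrier of the step `C1CC1[N+:2](=[CH2:1])[O-:5].FC(F)(F)C[C:8]#[CH:4]>>FC(F)(F)C[C:8]1=[CH:4][O:5][N:2](C2CC2)[CH2:1]1` stands, how long the two forming bonds are at its transition state, and where that saddle point lies along the path.

Seeing these structures, the forecaster thought that the nitrone would add across the triple bond in a single transition state. The step drawn here, read from left to right, is a 1,3-dipolar cycloaddition of a nitrone to an alkyne. Partner A is `[CH2:1]=[N+:2]([O-:5])C1CC1`, which bears C1, N2 and O5, and partner B is `[CH:4]#[C:8]CC(F)(F)F`, which bears C4 and C8.

The drawings can be read first. In partner A, C1 is a methylene end doubly bonded to N2, N2 carries the positive formal charge, O5 carries the negative one, and the cyclopropyl group stands on N2. In partner B, the triple bond joins C8 to the terminal C4, and C8 bears the chain that ends in the trifluoromethyl group. Two bonds form, C1-C8 and O5-C4. C1-N2 drops to a single bond, and C8-C4 drops to a double bond. The drawn product holds a five-membered ring with the cyclopropyl group on its nitrogen. In that ring C4 keeps its hydrogen, C8 keeps its chain, and C1 is the methylene between N2 and C8. Neither N2 nor O5 carries a formal charge in the product.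

The forecast began with the height of the barrier. The forecaster reasoned that the linear alkyne would have to bend, and that the tightening of vibrations would still cost free energy. It judged that the cyclopropyl group on N2 would help a little by raising the occupied orbital of the dipole. From these costs and that help the forecaster inferred a figure for the barrier above the complex.

The lengths came next. The forecaster thought that the chain on C8 would stand in the way of the carbon-carbon bond forming there, so C1-C8 should be the longer of the two distances at the saddle point. It reasoned that O5 would meet the unsubstituted terminal C4 with less obstruction, and that O5-C4 should be the shorter distance. Both distances were expected to lie close to each other. The forecaster pictured the saddle point as central, and it expected the structure to lean toward neither end of the path.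

The calculation can now be taken one item at a time, beginning with the geometry. At the saddle point the reacting atoms form a ring of five atoms. On the carbon side the optimised structure has C1-C8 at 2.17 Å at the transition state. The forecast of 2.26 Å for C1-C8 came out 0.09 Å too long, which counts as a hit. On the oxygen side the same structure has O5-C4 at 2.10 Å. The forecast of 2.18 Å for O5-C4 came out 0.08 Å too long, which counts as a hit. The finished ring has C1-C8 at 1.51 Å at the product end of the path and O5-C4 at 1.35 Å.

The next question is how far the bonds have come, and for that the charges are IAO charges and the bond orders are of Wiberg's kind, in the IAO basis, at B3LYP-D3(BJ)/def2-SVP. Along the path the bonds change in one stage. The saddle point has a C1-C8 bond order of 0.36 at the transition state and an O5-C4 bond order of 0.33. Among the bonds already present in the partners, the same structure has a C1-N2 bond order of 1.39, a C8-C4 bond order of 2.48 and an N2-O5 bond order of 1.23. C1-C8 has covered 36% of the way to its product bond order, and O5-C4 has covered 30% of the way to its product bond order. On average the two forming bonds stand at 33% of their change in bond order, with a synchronicity of 0.92 at the transition state. As for the place of the saddle point on the path, the blind forecast that the transition state would be central does not hold: the saddle point is early.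

That leaves the energies. Energies are given in free energy (harmonic, 1 M) at ωB97M-V/def2-TZVP//B3LYP-D3(BJ)/def2-SVP in the gas phase and a barrier is counted from the complex of the two partners, unless something else is named. Taking the partners one at a time, the electronic distortion energy of partner A at B3LYP-D3(BJ)/def2-SVP in the gas phase, 13.0 kcal/mol, and that of partner B, 12.1 kcal/mol, are about the same. Opposite these costs stands an electronic interaction energy of -17.0 kcal/mol between the two distorted partners at the transition state at B3LYP-D3(BJ)/def2-SVP in the gas phase. The far end of the path comes with a -37.0 kcal/mol reaction energy between the minima at the two ends of the path, in free energy (harmonic, 1 M) at ωB97M-V/def2-TZVP//B3LYP-D3(BJ)/def2-SVP in the gas phase. For the climb itself, one figure from the calculation is a barrier that comes to 8.0 kcal/mol above the separated molecules, in electronic energy at B3LYP-D3(BJ)/def2-SVP in the gas phase. The figure that answers the question is a barrier that comes to 22.9 kcal/mol above the complex of the two partners, in free energy (harmonic, 1 M) at ωB97M-V/def2-TZVP//B3LYP-D3(BJ)/def2-SVP in the gas phase. The blind forecast of 25.0 kcal/mol for the barrier in free energy (harmonic, 1 M) above the complex of the two partners at ωB97M-V/def2-TZVP//B3LYP-D3(BJ)/def2-SVP in the gas phase came out 2.1 kcal/mol too high.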